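`O=[C:5]=[CH:2]Br.C1COC([CH:4]=[O:1])O1`

Which bonds have to be made and broken between C2, C4, C5 and O1 in `O=[C:5]=[CH:2]Br.C1COC([CH:4]=[O:1])O1>>O=[C:5]1[C@H:2](Br)[C@@H:4](C2OCCO2)[O:1]1`?

As drawn, from left to right, this step is a [2+2] cycloaddition of a ketene with a carbonyl compound to a beta-lactone.

Two bonds have to be made, C2-C4 and C5-O1. Two double bonds lose one of their two links: C2-C5 drops to a single bond, and C4-O1 drops to a single bond. Neither pair of atoms comes apart, as C2 stays bonded to C5 and C4 stays bonded to O1.

The ketene is `O=[C:5]=[CH:2]Br`. C5 is its central carbon: it carries the terminal oxygen by a double bond, and that carbon-oxygen bond stands unchanged in the product. Its other double bond runs to C2, the end carbon of the ketene, which bears one bromine and one hydrogen.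

The aldehyde is `C1COC([CH:4]=[O:1])O1`. C4 is its formyl carbon: it carries one hydrogen, the double bond to O1, and a single bond to a carbon of a dioxolane ring. That ring has five atoms: two oxygens, two methylene carbons, and the carbon bound to C4, which stands between the two ring oxygens and carries one hydrogen. The dioxolane ring has no bond on the list of changes. O1 is the aldehyde oxygen, and C4 is its one neighbour.

Each molecule brings two adjacent reacting atoms, and the new bonds pair them crosswise: carbon C2 with carbon C4, carbon C5 with oxygen O1.

In the product, `O=[C:5]1[C@H:2](Br)[C@@H:4](C2OCCO2)[O:1]1`, these bonds close a four-membered ring of O1, C5, C2 and C4, with C5 as a carbonyl carbon joined to the ring oxygen O1. C2 now bears bromine and hydrogen, C4 bears hydrogen and the intact dioxolane ring, and both are drawn as stereocentres of defined configuration.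

Counted from the separated molecules; in this class two molecules meet at the saddle point; all at B3LYP-D3(BJ)/def2-SVP in the gas phase, the geometries and harmonic frequencies too. The energy that vibrations keep at absolute zero, the zero-point energy, differs between starting point and saddle point: that difference is added. This reaction's barrier: 11.3 kcal/mol in electronic energy, 12.8 kcal/mol with zero-point energy; the correction is +1.5 kcal/mol. Four in five of 380 counted reactions of the class show a correction from +1.2 kcal/mol to +1.9 kcal/mol, median +1.6 kcal/mol. What to try on a further reaction of the class: add 1.6 kcal/mol, allow a margin of 0.4 kcal/mol; at least four cases in five stayed inside that. Here: 12.9 kcal/mol by the sum, 12.8 kcal/mol by the calculation: 0.1 kcal/mol apart, inside the margin.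

How often such an estimate holds was counted on some computed cases of the class; for further cases it may hold less often.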